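`C[n:9]1[n:7][n:8][c:2](-c2ccccc2C=O)[n:4]1`

Read the groups off the drawing: a methyl group sits on N9, and a benzene ring sits on C2. That benzene ring carries an aldehyde group on the ring carbon next to the one bonded to C2. The reaction as drawn is `C[n:9]1[n:7][n:8][c:2](-c2ccccc2C=O)[n:4]1>>C[N-:9][N+:4]#[C:2]c1ccccc1C=O.[N:7]#[N:8]`. The step drawn here, read from left to right, is a loss of dinitrogen from a 2,5-disubstituted tetrazole to a nitrile imine.

The starting molecule, `C[n:9]1[n:7][n:8][c:2](-c2ccccc2C=O)[n:4]1`, has a five-membered ring of four nitrogens and one carbon. Going round it, N9 is bonded to N7, N7 to N8, N8 to C2, C2 to N4, and N4 to N9. N4 alone links C2 and N9 on one side of the ring, while N7 and N8 link them on the other. N9 and C2 are the two ring atoms with substituents; N7, N8 and N4 bear nothing beyond their ring bonds. No atom of this molecule is drawn with a formal charge.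

Two bonds break: C2-N8 and N9-N7. These two bonds lie at the two ends of the N7 and N8 pair, so that pair is cut out of the ring as one unit, and the ring is gone. One molecule gives two. What is new in `C[N-:9][N+:4]#[C:2]c1ccccc1C=O` is an open chain with a triple bond between C2 and N4, a positive formal charge on N4 and a negative formal charge on N9, which keeps its methyl group. What is new in `[N:7]#[N:8]` is the triple bond between N7 and N8. The two formal charges of the chain cancel, so the drawn charge over the whole molecule is zero on both sides. No bond of the aldehyde group or the methyl group changes, and the benzene ring is drawn alike on both sides.

Counted from the reactant at its lowest located minimum; in this class one molecule passes through the saddle point; all at B3LYP-D3(BJ)/def2-SVP in the gas phase, the geometries and harmonic frequencies too. The energy that vibrations keep at absolute zero, the zero-point energy, differs between starting point and saddle point: that difference is added. In electronic energy 44.3 kcal/mol, with zero-point energy 40.2 kcal/mol: this reaction's correction comes to -4.1 kcal/mol. 197 reactions of the class are counted: their median correction is -3.7 kcal/mol, and four of five run from -3.9 kcal/mol to -3.6 kcal/mol. What to try on a further reaction of the class: take off 3.7 kcal/mol, allow a margin of 0.2 kcal/mol; at least four cases in five stayed inside that. What the median correction gives here, 40.6 kcal/mol, misses the computed 40.2 kcal/mol by 0.4 kcal/mol: outside the margin.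

How often such an estimate holds was counted on some computed cases of the class; for further cases it may hold less often.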